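The diazo compound `COC(=O)[CH:8]=[N+:7]=[N-:6]` carries an ester group on C8, and C8 is bonded to N7, which is bonded to the terminal nitrogen N6. The alkene `[CH2:9]=[C:1](C)CC` has two unlike ends: C1 bears an ethyl and a methyl group, and C9 is a methylene end with two hydrogens. The two molecules can join at both ends to close a five-membered ring, and the three-atom unit C8, N7, N6 can lie across C1 and C9 in two ways. Paths 1 and 2 join C8 to C9 and N6 to C1, as in `COC(=O)[CH:8]=[N+:7]=[N-:6].CC[C:1](C)=[CH2:9]>>CC[C@:1]1(C)[N:6]=[N:7][C@@H:8](C(=O)OC)[CH2:9]1`. Paths 3 and 4 join C8 to C1 and N6 to C9, as in `COC(=O)[CH:8]=[N+:7]=[N-:6].CC[C:1](C)=[CH2:9]>>CC[C@@:1]1(C)[C@H:8](C(=O)OC)[N:7]=[N:6][CH2:9]1`. On all four paths C8-N7 and C9-C1 each drop to a single bond. Within each pair the connectivity is the same, and the products differ in the relative configuration of C8 and C1: `CC[C@@:1]1(C)[CH2:9][C@@H:8](C(=O)OC)[N:7]=[N:6]1` on path 1 and `CC[C@@:1]1(C)[CH2:9][C@H:8](C(=O)OC)[N:7]=[N:6]1` on path 2, `CC[C@:1]1(C)[CH2:9][N:6]=[N:7][C@H:8]1C(=O)OC` on path 3 and `CC[C@@:1]1(C)[CH2:9][N:6]=[N:7][C@H:8]1C(=O)OC` on path 4. On paths 1 and 2 the methylene C9 stands between C8 and C1; on paths 3 and 4 C8 and C1 are directly bonded.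

The forecaster reasoned that C8 would seek the terminal methylene C9 and that N6 would close onto C1. Paths 1 and 2 would then follow the natural regiochemistry. Paths 3 and 4 would force two substituted carbons together with a poorer polarity match, and the forecaster judged that both would lie above paths 1 and 2. Within each pair the forecaster expected the ester group to prefer a place anti to ethyl and syn to methyl. That should put path 2 below path 1 and path 3 below path 4, with the effect stronger in the second pair because the ester group would stand next to C1. The level is ωB97M-V/def2-TZVP//B3LYP-D3(BJ)/def2-SVP in the gas phase and the energies are given in electronic energy, unless something else is named; a barrier is counted from the separated molecules. Now the order of the four barriers. The blind forecast that the barriers would rise in the order path 2, path 1, path 3 and path 4 holds as far as the calculation tells them apart: in rising order of the barrier in electronic energy above the separated molecules at ωB97M-V/def2-TZVP//B3LYP-D3(BJ)/def2-SVP in the gas phase: path 1, 20.4 kcal/mol, and path 2, 20.4 kcal/mol, about the same; path 3, 21.7 kcal/mol, and path 4, 21.9 kcal/mol, about the same.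

Across the series the barriers cover a range of 1.5 kcal/mol between the lowest and the highest value of the barrier in electronic energy above the separated molecules at ωB97M-V/def2-TZVP//B3LYP-D3(BJ)/def2-SVP in the gas phase in the series. Within the pair that joins C8 to C9, the barrier in electronic energy above the separated molecules at ωB97M-V/def2-TZVP//B3LYP-D3(BJ)/def2-SVP in the gas phase of path 1 and that of path 2 lie 0.0 kcal/mol apart, which counts as about the same. Path 1 and path 2 lie too close to name a winner. Across the two regiochemistries, the barrier in electronic energy above the separated molecules at ωB97M-V/def2-TZVP//B3LYP-D3(BJ)/def2-SVP in the gas phase of path 1 lies 1.3 kcal/mol below that of path 3. The barrier in electronic energy above the separated molecules at ωB97M-V/def2-TZVP//B3LYP-D3(BJ)/def2-SVP in the gas phase of path 1 lies 1.5 kcal/mol below that of path 4.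

What do the saddle points look like? In each transition state the ester carbonyl group is s-trans to the C8-N7 bond, and the reacting atoms lie in a ring of five atoms. By bond order is meant the Wiberg bond order in the IAO basis, by charge the IAO charge, at B3LYP-D3(BJ)/def2-SVP. The transition state is early in all four paths. The next question is how far the two forming bonds have come on each connectivity. Where C8 meets C9, on average the two forming bonds stand at 34% of their change in bond order at the transition state of path 1, and on average the two forming bonds stand at 34% of their change in bond order at the transition state of path 2. Where C8 meets C1, on average the two forming bonds stand at 37% of their change in bond order at the transition state of path 3, and on average the two forming bonds stand at 37% of their change in bond order at the transition state of path 4. The two forming bonds of each path can also be set against each other. C8-C9 and N6-C1 are about equally far along at the transition state of path 1, with a synchronicity of 0.96 at the transition state of path 1. At the transition state of path 2, C8-C9 and N6-C1 are about equally far along, with a synchronicity of 0.96 at the transition state of path 2. At the transition state of path 3, N6-C9 and C8-C1 are about equally far along, with a synchronicity of 0.97 at the transition state of path 3. N6-C9 and C8-C1 are about equally far along at the transition state of path 4, with a synchronicity of 0.96 at the transition state of path 4.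

Now the charges on C8 and C9. Path 1 shows a charge of -0.17 e on C8 at the transition state of path 1 and a charge of -0.29 e on C9. Path 2 shows a charge of -0.17 e on C8 at the transition state of path 2 and a charge of -0.30 e on C9. Path 3 shows a charge of -0.19 e on C8 at the transition state of path 3 and a charge of -0.31 e on C9. Path 4 shows a charge of -0.19 e on C8 at the transition state of path 4 and a charge of -0.31 e on C9.

For comparison, path 1 has a barrier on path 1 of 15.7 kcal/mol in electronic energy above the separated molecules at B3LYP-D3(BJ)/def2-SVP in the gas phase, and path 2 has a barrier on path 2 of 15.8 kcal/mol in electronic energy above the separated molecules at B3LYP-D3(BJ)/def2-SVP in the gas phase. Path 3 has a barrier on path 3 of 16.7 kcal/mol in electronic energy above the separated molecules at B3LYP-D3(BJ)/def2-SVP in the gas phase, and path 4 has a barrier on path 4 of 16.8 kcal/mol in electronic energy above the separated molecules at B3LYP-D3(BJ)/def2-SVP in the gas phase.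

Now the reaction energies of the four ring closures. In rising order of the reaction energy in electronic energy between the separate, relaxed molecules of the two sides at ωB97M-V/def2-TZVP//B3LYP-D3(BJ)/def2-SVP in the gas phase: path 1, -34.6 kcal/mol, and path 2, -34.6 kcal/mol, about the same; path 3, -30.5 kcal/mol, and path 4, -30.4 kcal/mol, about the same. Does the reaction energy go along with the barrier among the four paths? Among the four paths, in every pair that differs in both, the lower barrier in electronic energy above the separated molecules at ωB97M-V/def2-TZVP//B3LYP-D3(BJ)/def2-SVP in the gas phase goes with the lower reaction energy between the separate, relaxed molecules of the two sides.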